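Look at the drawing with me: `c1(ccccc1)-c1c(=O)oc([c:3]c1OC[CH:6]=[CH2:8])CC(C)C>>c12c(c(oc([c:3]1[C@@H:6](CO2)[CH2:8])CC(C)C)=O)-c1ccccc1`. What sits around the reacting atoms? C3 is a ring carbon that carries the unpaired electron. On one side it has the ring carbon bearing the isobutyl group, and on the other the ring carbon bearing the ether oxygen of the allyl group. C6 is the inner alkene carbon, joined to the methylene next to that oxygen, and C8 is the methylene end of the alkene.

Which bonds change? C6-C3 forms, and C8-C6 turns into a single bond, which leaves the radical on C8. The step is a closure of a five-membered ring by an aryl radical onto an allyl group.

What would you predict from the structures alone? The forecaster reasoned that the unpaired electron on C3 would sit in an in-plane orbital of high s character and make the radical very reactive. It reasoned that the new sigma bond would outweigh the lost pi bond. The forecaster expected a low barrier for so favourable a step. It thought that turning the allyl group within reach would cost a little, and it reasoned that freezing rotors would add a small free-energy penalty. The forecaster expected a long forming bond at the saddle point, and it reasoned that the closing ring would compress that bond slightly.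

Now to the transition state: how long is the forming bond? There you find C6-C3 measuring 2.35 Å at the saddle point beside C8-C6 at 1.34 Å in the transition structure. The forecast of 2.31 Å for C6-C3 turned out 0.04 Å too short. For contrast, the allyl double bond appears as C8-C6 measuring 1.32 Å at the path's start. On the other side of the step, the two bonds show a C6-C3 length of 1.52 Å at the product end and C8-C6 measuring 1.49 Å at the path's end.

How high is the step, then? Barriers start from the path's first minimum, as gas-phase free energy (Grimme's treatment of low modes, 1 atm and 298 K). The source of the energies and structures is OrbMol v2, a neural network potential. The climb comes out as a 3.4 kcal/mol barrier. As for the height, the blind forecast of 7.0 kcal/mol for the barrier came out 3.6 kcal/mol too high. Over the whole step you get a reaction energy that comes to -37.1 kcal/mol from start to end of the path. The path was traced from one initial conformer. The potential was trained to match ωB97M-V/def2-TZVPD.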